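How high is the barrier in this step, and what does its transition state look like?

Start with what the forecaster could see, and what not. It had the structures, the bonds that change, the level of theory and the medium; it had no number from the calculation. So let us begin from that same view. The step as drawn is `Brc1ccc(-[c:3]2[n:7][n:4][n:1](-c3ccccc3)[n:8]2)cc1>>Brc1ccc([C:3]#[N+:8][N-:1]c2ccccc2)cc1.[N:7]#[N:4]`. As drawn, from left to right, this step is a loss of dinitrogen from a 2,5-disubstituted tetrazole to a nitrile imine.

Read the left side slowly. The ring has five atoms, C3, N7, N4, N1 and N8, in that order around the ring. C3 carries the bromophenyl group and N1 carries the phenyl group. Two bonds break, C3-N7 and N1-N4. That frees N7 and N4, still joined to each other, as a molecule of dinitrogen. What remains is the chain C3, N8, N1, with an aryl group at each end. In the drawing of that product, C3 and N8 share a triple bond, N8 carries a formal plus charge, and N1 carries a formal minus charge.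

The forecaster reasoned toward the barrier from these structures. The forecaster reasoned that the cost would come from giving up the stabilisation of the ring and from making a high-energy, charge-separated product. It thought that the release of dinitrogen would pay back only part of that cost. It also judged that the two aryl groups would lower the barrier only slightly. The bromophenyl group should stabilise the new carbon end by conjugation, and the phenyl group should spread the negative charge on its nitrogen. From these costs the forecaster inferred a single figure for the barrier.

The forecaster expected a late transition state because it reasoned that the electronic energy would rise considerably along the path. Both breaking bonds should be stretched substantially at that point. The forecaster reasoned that the carbon-nitrogen bond should be stretched the more of the two because it would be longer to begin with and would break toward a neutral dinitrogen partner. It reasoned that the nitrogen-nitrogen bond should trail slightly because its cleavage would generate the charge separation. The forecaster inferred a length for each.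

Now the calculation, one question at a time. The path has a single stage, and the saddle point on it has a single imaginary frequency of 407i cm-1. In that motion, C3-N7 makes up 87% of the stretching of the two breaking bonds in the imaginary mode, and N1-N4 makes up 13% of the stretching of the two breaking bonds in the imaginary mode.

Take the carbon-nitrogen bond next. The optimised ring shows a C3-N7 distance of 1.36 Å at the reactant end of the path, and the saddle point shows a C3-N7 distance of 1.79 Å at the transition state. The forecast of 2.15 Å for C3-N7 is 0.36 Å longer than the calculated value.

Turn now to the nitrogen-nitrogen bond: the ring starts from an N1-N4 distance of 1.33 Å at the reactant end of the path, and the saddle point has an N1-N4 distance of 2.22 Å at the transition state. The forecast of 1.95 Å for N1-N4 is 0.27 Å shorter than the calculated value.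

The next question is the energy. Unless something else is named, an energy here is a free energy (low modes after Grimme, 1 atm) at ωB97M-V/def2-TZVP on geometries from B3LYP-D3(BJ)/def2-SVP in the gas phase, and a barrier is counted from the minimum at the reactant end of the path. Across the whole step the calculation has a reaction energy of 14.0 kcal/mol in free energy (low modes after Grimme, 1 atm) between the minima at the two ends of the path at ωB97M-V/def2-TZVP//B3LYP-D3(BJ)/def2-SVP in the gas phase. For the climb to the saddle point, on the geometries optimised at B3LYP-D3(BJ)/def2-SVP, the saddle point's and those of the minima on both sides, the barrier in free energy (low modes after Grimme, 1 atm) above the minimum at the reactant end of the path in the gas phase comes to 34.5 kcal/mol at B3LYP-D3(BJ)/def2-SVP, 31.0 kcal/mol at B3LYP-D3(BJ)/def2-TZVP, 40.9 kcal/mol at PBE0-D3(BJ)/def2-TZVP, 43.0 kcal/mol at ωB97X-D/def2-TZVP and 43.3 kcal/mol at ωB97M-V/def2-TZVP. The blind forecast of 40.0 kcal/mol for the barrier in free energy (low modes after Grimme, 1 atm) above the minimum at the reactant end of the path at ωB97M-V/def2-TZVP//B3LYP-D3(BJ)/def2-SVP in the gas phase lies 3.3 kcal/mol under the calculated value.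

Last comes the look of the saddle point. By bond order is meant the Wiberg bond order in the IAO basis, by charge the IAO charge, at B3LYP-D3(BJ)/def2-SVP. The two breaking bonds stand at a bond order of 0.52 for C3-N7 at the transition state and a bond order of 0.28 for N1-N4. Beside them stand a bond order of 1.84 for C3-N8 and a bond order of 2.55 for N4-N7.

Charge moves along with these bonds. The ring has a charge of 0.16 e on N1 at the reactant end of the path, and the saddle point has a charge of -0.17 e on N1 at the transition state. In the departing pair, the ring has a charge of -0.21 e on N7 at the reactant end of the path, and the saddle point has a charge of -0.04 e on N7 at the transition state.

How far have the bonds come at this point? C3-N7 has covered 61% of the way to its product bond order, and N1-N4 has covered 78% of the way to its product bond order. The two breaking bonds have made 69% of their change in bond order on average, and the calculation adds a synchronicity of 0.88 at the transition state. The blind forecast that the transition state would be late holds: this is a late transition state.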